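What does it take to stitch two small molecules into one ring when neither has yet a bond to the other?

The step as drawn is `FC(F)[C:7]#[N+:3][S-:9].C[CH:5]=[O:6]>>C[C@@H:5]1[C:7](C(F)F)=[N:3][S:9][O:6]1`.

The step drawn here, read from left to right, is a 1,3-dipolar cycloaddition of a nitrile sulfide to a carbonyl group.

This way round is computed here as a rival to the other one; whether partners of these two kinds take it in an experiment is not said here.

Partner A is `FC(F)[C:7]#[N+:3][S-:9]`, which bears N3, C7 and S9, and partner B is `C[CH:5]=[O:6]`, which bears C5 and O6. Which atoms have to meet? In partner A, N3 carries a formal positive charge and S9 a formal negative charge, and a difluoromethyl group stands on C7. In partner B, a methyl group stands on C5, and O6 is doubly bonded to it. Two bonds form, C7-C5 and S9-O6. C5-O6 drops to a single bond, and C7-N3 drops to a double bond. The product, `C[C@H]1OSN=C1C(F)F`, holds a five-membered ring and no formal charges.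

Do the new bonds arise in a single passage, or does an intermediate stand on the way? In the calculation, along the path the bonds change in one stage.

How long are the new bonds at the saddle point between the two sides? The optimised structure has 2.00 Å for C7-C5 and 2.47 Å for S9-O6 at the transition state. For comparison, the finished ring carries a C7-C5 distance of 1.53 Å at the product end of the path and an S9-O6 distance of 1.72 Å. The structure has a single imaginary frequency of 433i cm-1, and the motion in that mode can be split between the new contacts: of the stretching of the two forming bonds in the imaginary mode, C7-C5 makes up 85%.

How far has each bond come, and where between reactant and product does the saddle point lie? Here charges are IAO charges and bond orders are Wiberg bond orders in the IAO basis, at B3LYP-D3(BJ)/def2-SVP. The new contacts stand at a C7-C5 bond order of 0.41 at the transition state and an S9-O6 bond order of 0.27. The old multiple bonds stand at a C7-N3 bond order of 2.02 and a C5-O6 bond order of 1.54. C7-C5 has covered 43% of the way to its product bond order, and S9-O6 has covered 31% of the way to its product bond order. The two forming bonds have made 37% of their change in bond order on average, and the transition state is early.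

Which partner hands electrons to which on the way up? The charges answer this directly: partner A has given up 0.15 e of charge at the transition state, and partner B has taken up 0.15 e of charge at the transition state.

Now the energies, for which one convention applies: barriers are counted from the separated molecules; unless something else is named they are given in free energy (harmonic, 1 M), in the gas phase, at ωB97X-D/def2-TZVP//B3LYP-D3(BJ)/def2-SVP. What does it cost, in electronic energy, to bend each partner into its shape at the saddle point, and what does their contact pay back? The 19.6 kcal/mol of electronic energy to distort partner A, the 9.5 kcal/mol of electronic energy to distort partner B and the electronic interaction energy of -19.3 kcal/mol between them add up to the barrier of 9.8 kcal/mol in electronic energy above the separated molecules at B3LYP-D3(BJ)/def2-SVP in the gas phase.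

How high is the barrier in free energy, and how does it come out across the methods? The barrier in free energy (harmonic, 1 M) above the separated molecules in the gas phase, always with the saddle point and the minima on both sides as optimised at B3LYP-D3(BJ)/def2-SVP, comes to 22.3 kcal/mol at B3LYP-D3(BJ)/def2-SVP, 26.6 kcal/mol at M06-2X/6-31G(d), 23.7 kcal/mol at PBE0-D3(BJ)/def2-TZVP, 28.0 kcal/mol at ωB97X-D/6-311+G(d,p) and 29.0 kcal/mol at ωB97X-D/def2-TZVP.

Where does the step end, once the ring is closed and relaxed? The calculation closes the step with a reaction energy in free energy (harmonic, 1 M) between the separate, relaxed molecules of the two sides at ωB97X-D/def2-TZVP//B3LYP-D3(BJ)/def2-SVP in the gas phase that comes to -13.8 kcal/mol.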